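How high is the barrier for the step `C/[CH:5]=[C:2](\c1sc2nc(-c3cccs3)ccc2c1N)[O:9][CH2:4][CH:8]=[CH2:3]>>C[C@@H:5]([CH2:3][CH:8]=[CH2:4])[C:2](c1sc2nc(-c3cccs3)ccc2c1N)=[O:9]`, and how long are the two changing bonds at its transition state?

Let me answer patiently, beginning with a forecaster who saw only the structures. The forecaster reasoned that the cost of loosening the allylic carbon-oxygen bond would set the barrier.

Now look at what the forecaster was reading. In kind, the step is the Claisen rearrangement of an allyl enol ether. In the reactant, O9 joins C2 to C4 of the allyl group, and C2 is double-bonded to C5. C2 also carries the fused ring system with its amino group, and C5 carries a methyl group. Between reactant and product, C3-C5 forms and C4-O9 is lost. O9-C2 rises to a double bond and C2-C5 falls to a single bond. At the far end of the allyl group, C8-C4 turns into a double bond and C3-C8 becomes single.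

The forecaster reasoned from the unsubstituted parent system. The forecaster expected the aryl group on C2 to stabilise the partial positive charge building up there as the carbon-oxygen bond stretched. The forecaster thought that the amino group would strengthen this effect by pushing density through the thiophene. A donor at that position should lower the barrier somewhat. The forecaster judged that the methyl group on C5 would bring only smaller effects and that these would largely cancel. The forecaster expected C4-O9 to be stretched slightly beyond its length in the parent because of the donor at C2. The forecaster expected C3-C5 to be long, since bond breaking should outpace bond making.

Now for the calculation. Here the measure is gas-phase electronic energy, from the reactant-side minimum. A neural network potential named OrbMol v2 yielded coordinates and energies.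

The carbonyl product comes with a reaction energy of -26.1 kcal/mol from start to end of the path. The step itself has a 27.0 kcal/mol barrier. The blind guess of 26.5 kcal/mol for the barrier came out 0.5 kcal/mol too low. A single starting conformer underlies the barrier.

Next, the transition state itself. GFN2-xTB provided the bond orders, of Wiberg's kind. The two bonds you asked about appear there as C3-C5 with a bond order of 0.34 at the saddle point and C4-O9 with a bond order of 0.51. On the enol ether side, the same structure has C2-C5 with a bond order of 1.41 and O9-C2 with a bond order of 1.27. On the allyl side, it has C8-C4 with a bond order of 1.33 and C3-C8 with a bond order of 1.55.

That leaves the lengths. The forming bond appears with C3-C5 at 1.54 Å in the path's last minimum and C3-C5 at 2.19 Å in the transition structure. The forecast of 2.32 Å for C3-C5 was 0.13 Å too long. The breaking bond appears with a C4-O9 length of 1.44 Å at the start of the path and C4-O9 at 1.83 Å at the saddle point. The forecast of 2.00 Å for C4-O9 ended up 0.17 Å too long. The potential aims to copy ωB97M-V with def2-TZVPD. To agree with DFT on steps of this kind, the energy of the saddle point was lowered by three tenths of a kcal/mol. The drawing leaves out a hydrogen bond from a hydrogen on nitrogen to O9, present at the end.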